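Two bonds have to be made in `C/[CH:3]=[N+:7](/C)[O-:6].N#C/[CH:5]=[CH:4]/C#N>>C[C@H:3]1[N:7](C)[O:6][C@@H:4](C#N)[C@@H:5]1C#N`: C3-C5 and O6-C4. What goes is the double bond in two places: C3-N7 drops to a single bond, and C5-C4 drops to a single bond. The step drawn here, read from left to right, is a 1,3-dipolar cycloaddition of a nitrone to an alkene.

Take nothing on trust and read the drawing atom by atom. C3 carries a methyl group and a hydrogen, and its double bond runs to N7. N7 carries the second methyl group and O6. The formal plus charge stands on N7, the formal minus charge on O6. In the other partner C4 and C5 are the two carbons of the double bond, and each of them carries one cyano group. The product carries no formal charge and holds a ring of five atoms. Go round that ring by its labels: C3, N7, O6, C4, C5, and back to C3. C3 is joined to C5 and O6 to C4, so the ring closes between the two partners. Each methyl group and each cyano group stays on the atom that carried it.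

All of that comes from the drawing alone. Energies and bond orders come from the calculation, and they come on stated terms. Here the level is B3LYP-D3(BJ)/def2-SVP in the gas phase, energies are told in electronic energy and a barrier is measured from the complex of the two partners, save where something else is named. Bond orders are Wiberg bond orders in the IAO basis.

Take the atoms of the new bonds: how far apart do C3 and C5 stand, and O6 and C4? The point at 24% of the stretch of the path in which the bonds change has an electronic energy at B3LYP-D3(BJ)/def2-SVP in the gas phase of 7.2 kcal/mol above the complex of the two partners, with 2.44 Å for C3-C5 (bond order 0.15), 2.25 Å for O6-C4 (0.18).

Where does the transition state lie? The transition state is reached at 52% of the stretch of the path in which the bonds change.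

How high is the climb to it? The calculation gives a 12.4 kcal/mol barrier at B3LYP-D3(BJ)/def2-SVP in the gas phase, in electronic energy, above the complex of the two partners. Right beside it stands a 13.9 kcal/mol barrier at ωB97M-V/def2-TZVP//B3LYP-D3(BJ)/def2-SVP in the gas phase, in electronic energy, above the complex of the two partners.

How far have C3-C5 and O6-C4 come at that saddle point, counted in bond order? At the transition state the two forming bonds stand, on average, at 44% of their change in bond order; under 40% counts as early and over 60% as late, so it is central; the per cent of the stretch measures something else, the place on the way. The path runs in one stage.

Now C3-C5 and O6-C4 once more: what do they measure beyond the saddle point? The point at 73% of the stretch of the path in which the bonds change has an electronic energy at B3LYP-D3(BJ)/def2-SVP in the gas phase of 7.2 kcal/mol above the complex of the two partners, with 1.83 Å for C3-C5 (bond order 0.72), 1.85 Å for O6-C4 (0.62). From the point at 73% of that stretch the energy has 18.8 kcal/mol yet to fall to the minimum at the product end of the path. The step has a reaction energy of -11.6 kcal/mol at B3LYP-D3(BJ)/def2-SVP in the gas phase, in electronic energy, between the minima at the two ends of the path. This step's reaction energy is better taken from ωB97M-V/def2-TZVP, which on the same geometries gives -20.7 kcal/mol.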